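`C[C:6]#[N+:5][N-:2]c1ccccc1.C[C:3]#[C:1]CO`

Let us start with what has to be made: C6-C3 and N2-C1 are the two bonds that form, and the drawn structures show none that breaks outright. Written out with its labels, the reaction is `C[C:6]#[N+:5][N-:2]c1ccccc1.C[C:3]#[C:1]CO>>C[c:6]1[n:5][n:2](-c2ccccc2)[c:1](CO)[c:3]1C`. As drawn, from left to right, this step is a 1,3-dipolar cycloaddition of a nitrile imine to an alkyne.

Now we read the left-hand side atom by atom. In the first reactant, C6 carries a methyl group and is triply bonded to N5. N5 bears the positive formal charge, and its neighbour N2 bears the negative one and holds the phenyl ring. In the second reactant, C3 and C1 are joined by a triple bond, with a methyl group on C3 and a hydroxymethyl group on C1.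

On the right-hand side we look for what those atoms have become. The product as drawn has a five-membered ring. Going round it, we pass C6, N5, N2, C1 and C3. The methyl groups stay on C6 and C3, the phenyl ring stays on N2, and the hydroxymethyl group stays on C1. C6-N5 and C3-C1 are both drawn triple on the left and stand in that ring on the right.

That leaves us with questions for the board. Where along the path does the transition state lie? How high is it? Do the two new bonds change together, or one after the other? How many stages does the path have? And what energy separates its two ends?

We agree on how to count. Energies are given in electronic energy at B3LYP-D3(BJ)/def2-SVP in the gas phase, unless something else is named, and a barrier is counted from the complex of the two partners. For the changing bonds, the bond orders are of Wiberg's kind, in the IAO basis and the charges are IAO charges.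

Walking from the reactant end, we stop at the saddle point. The transition state lies at 16% of the stretch of the path in which the bonds change. What is there to look at in the molecule at that spot? We have the two gaps that have to close, C6-C3 and N2-C1, each with its length and its bond order. 16% into the stretch of the path in which the bonds change, the electronic energy at B3LYP-D3(BJ)/def2-SVP in the gas phase stands at 11.3 kcal/mol above the complex of the two partners; C6-C3 is 2.23 Å long (bond order 0.26), N2-C1 is 2.58 Å long (0.15). How do we grade that position on the path? Judged by how far the bond changes have come, the transition state is early.

How high is this saddle point? The calculation finds an 11.3 kcal/mol barrier in electronic energy above the complex of the two partners at B3LYP-D3(BJ)/def2-SVP in the gas phase. Beside it stands a 13.8 kcal/mol barrier in electronic energy above the complex of the two partners at ωB97M-V/def2-TZVP//B3LYP-D3(BJ)/def2-SVP in the gas phase.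

Now we set the two new bonds against each other. Along the path C6-C3 changes before N2-C1. C6-C3 reaches half of its change at 34% of the stretch of the path in which the bonds change, and N2-C1 reaches half of its change at 56% of that stretch. And the number of stages? The path has a single stage.

Walking on, we keep our eyes on the same two gaps, C6-C3 and N2-C1, and take their lengths and bond orders again. 75% into the stretch of the path in which the bonds change, the electronic energy at B3LYP-D3(BJ)/def2-SVP in the gas phase stands at 48.7 kcal/mol below the complex of the two partners; C6-C3 is 1.48 Å long (bond order 1.11), N2-C1 is 1.74 Å long (0.89).

At 75% of that stretch the path is not yet at its end: the energy there lies 44.4 kcal/mol above the minimum at the product end of the path. For the step as a whole, the calculation gives a -93.1 kcal/mol reaction energy in electronic energy between the minima at the two ends of the path at B3LYP-D3(BJ)/def2-SVP in the gas phase.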